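`C[C:8]([CH3:9])=[C:4](C)[C:3](C#N)=[O:2]`

Start with what hangs on the reacting atoms. C3 carries the carbonyl oxygen O2 and a cyano group. Next to it, C4 carries a methyl group and a double bond to C8. C8 carries two methyl groups, and one of them, C9, holds the hydrogen H9. The step as drawn is `C[C:8]([CH3:9])=[C:4](C)[C:3](C#N)=[O:2]>>C[C:8](=[CH2:9])/[C:4](C)=[C:3](/C#N)[OH:2]`.

The step drawn here, read from left to right, is a [1,5] sigmatropic shift of hydrogen from a methyl group, cis to the carbonyl group, to the oxygen of an enone or enal, giving a dienol.

Reading the two sides of the drawing, H9-C9 breaks and H9-O2 forms. C9-C8 rises to a double bond, C4-C3 rises to a double bond, C8-C4 drops to a single bond and C3-O2 drops to a single bond.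

A forecaster looked at these structures with no numbers in hand. The forecaster reasoned that a thermal shift of this kind would pass through a single cyclic transition state with no intermediate, so the path should run in one stage. The forecaster reasoned that the strong new bond to O2 would form rapidly once the hydrogen came close, so the break of H9-C9 should run ahead of the making of H9-O2. The forecaster judged the step to be close to thermoneutral or mildly endothermic, so the transition state should sit near the middle of the path. For the height of the climb, the forecaster reasoned that a carbon-hydrogen bond must break with no acid or base to assist, and that the reorganised conjugation should keep the barrier from going further up.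

Now to the calculation. Here the level is B3LYP-D3(BJ)/def2-SVP in the gas phase, energies are told in electronic energy and a barrier is measured from the minimum at the reactant end of the path, save where something else is named. The charges are IAO charges and the bond orders are of Wiberg's kind, in the IAO basis.

How many stages does the path have? The blind forecast that the path would run in one stage holds: the path has a single stage.

Watch H9 as it sits between C9 and O2: at 24% of the stretch of the path in which the bonds change, the electronic energy at B3LYP-D3(BJ)/def2-SVP in the gas phase is 16.4 kcal/mol above the minimum at the reactant end of the path, with H9-O2 at 1.56 Å (bond order 0.13), H9-C9 at 1.14 Å (0.76).

Where does the transition state lie? The transition state is reached at 43% of the stretch of the path in which the bonds change. The blind forecast that the transition state would be central holds: the two forming and breaking bonds have made 52% of their change in bond order at the transition state, on average: by that measure (under 40% early, over 60% late) it is central; where it lies on the way, in per cent of the stretch, is another measure.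

Do H9-C9 and H9-O2 change together or one after the other? H9-C9 reaches half of its change at 41% of the stretch of the path in which the bonds change, and H9-O2 reaches half of its change at 43% of that stretch. H9-C9 and H9-O2 are about equally far along at the transition state. The blind forecast that H9-C9 would change before H9-O2 along the path stays open: the calculation does not settle it.

How high is that pass? The calculation arrives at a barrier of 28.1 kcal/mol in electronic energy above the minimum at the reactant end of the path at ωB97M-V/def2-TZVP//B3LYP-D3(BJ)/def2-SVP in the gas phase. The path itself shows a barrier of 25.0 kcal/mol in electronic energy above the minimum at the reactant end of the path at B3LYP-D3(BJ)/def2-SVP in the gas phase. The blind forecast of 34.0 kcal/mol for the barrier in electronic energy above the minimum at the reactant end of the path at B3LYP-D3(BJ)/def2-SVP in the gas phase proved 9.0 kcal/mol too high.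

Look once more at the two bonds to H9, H9-O2 and H9-C9: at 100% of the stretch of the path in which the bonds change, the electronic energy at B3LYP-D3(BJ)/def2-SVP in the gas phase is 11.5 kcal/mol above the minimum at the reactant end of the path, with H9-O2 at 0.98 Å (bond order 0.77), H9-C9 at 1.89 Å (0.07).

From the point at 100% of that stretch the energy has 4.5 kcal/mol yet to fall to the minimum at the product end of the path. The step carries a 7.0 kcal/mol reaction energy in electronic energy between the minima at the two ends of the path at B3LYP-D3(BJ)/def2-SVP in the gas phase.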